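`[cH:11]1[cH:7][n:6][n:1][cH:4][n:3]1.CC(=O)[C:10](C)=[CH2:2]>>CC(=O)[C@:10]1(C)[C@@H:4]2[N:1]=[N:6][C@@H:7]([CH:11]=[N:3]2)[CH2:2]1`

`[cH:11]1[cH:7][n:6][n:1][cH:4][n:3]1.CC(=O)N(C)[C:10](C)=[CH2:2]>>CC(=O)N(C)[C@@:10]1(C)[C@H:4]2[N:1]=[N:6][C@H:7]([CH:11]=[N:3]2)[CH2:2]1`

The two reactions shown share their class: either one, taken from left to right as drawn, is a Diels-Alder reaction of an azine with an alkene or allene.

The single change between the two structures is the group on C10: an acetyl group in the acetyl member, an acetyl(methyl)amino group in the acetyl(methyl)amino member. On the left-hand side of each reaction stand two separate molecules: the azine, a six-membered ring running C11, C7, N6, N1, C4, N3, and an alkene whose double bond joins its methylene end C2 to C10. On the right-hand side stands one molecule, a bridged bicycle with C4 and C7 as bridgeheads, linked by three bridges of two atoms each: N1 and N6, N3 and C11, C2 and C10. In both members, the right-hand side has two bonds absent from the left: C7-C2 and C4-C10. C2-C10 drops to a single bond. N6-N1 and C11-N3 rise to double bonds, and C7-N6, N1-C4, C11-C7 and C4-N3 drop to single bonds. The changed group sits directly on C10, an atom whose bonds change, on both sides: on an alkene carbon on the left, on a ring carbon bonded to C2 and C4 on the right. In the acetyl member the atom attached to C10 is the carbonyl carbon of the acetyl group; in the acetyl(methyl)amino member it is a nitrogen bearing a methyl group and the acetyl group.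

What is compared throughout is the electronic reaction energy at B3LYP-D3(BJ)/def2-SVP; one definition serves both members: right-hand side less left-hand side, taken between the separate, relaxed molecules of the two sides; the same structures, those optimised in the gas phase, are used in both media; lower means more negative or less positive, and a lower member is named only where the two differ by more than 1.0 kcal/mol. In the gas phase, -12.2 kcal/mol is computed as the reaction energy of the acetyl member, -11.2 kcal/mol as that of the acetyl(methyl)amino member: a difference of 1.0 kcal/mol, too close to call. The reaction energies in a conductor-like polarizable continuum model of toluene are -11.2 kcal/mol (the acetyl member) and -10.0 kcal/mol (the acetyl(methyl)amino member), so that the acetyl member lies 1.2 kcal/mol lower. The acetyl(methyl)amino member's reaction energy less the acetyl member's equals the energy of an exchange on paper, in which the acetyl(methyl)amino member's reaction runs forwards and the acetyl member's backwards. The shifts from the gas phase to the conductor-like model of toluene are +1.0 kcal/mol (the acetyl member) and +1.2 kcal/mol (the acetyl(methyl)amino member); with its sign, the difference is +1.0 kcal/mol before and +1.2 kcal/mol after the change, 0.2 kcal/mol apart. Within the class (319 counted pairs from 277 reactions), signs aside, the median is 0.9 kcal/mol for a reaction energy's shift and 0.4 kcal/mol for a difference's change, and 0.7 kcal/mol bounds the change in eight pairs out of ten; 233 pairs can be ranked in the gas phase, and in the conductor-like model of toluene the ranking is unchanged in 217, reversed in none and lost, as too close, in 16; this pair was itself counted for the class. For a pair of the class that was not counted, the difference in the gas phase serves as the estimate in the conductor-like model of toluene, to within 0.7 kcal/mol eight times out of ten; of the 233 ranked pairs the ranking survives in 217; for a single reaction energy the median shift is 0.9 kcal/mol: at least twice a difference's 0.4 kcal/mol; the accuracy of the continuum model is not what these counts test. This pair's own difference changes by 0.2 kcal/mol between the two settings, within the rule's 0.7 kcal/mol; the call is too close in the gas phase; in the conductor-like model of toluene the lower reaction energy belongs to the acetyl member.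

How often such an estimate holds was counted on some computed cases of the class; for further cases it may hold less often.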